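`C[C:1](C)=[S+:3][O-:2].C[C:4]#[C:9]c1ccc(Br)cc1`

Two methyl groups sit on C1 in the reaction `C[C:1](C)=[S+:3][O-:2].C[C:4]#[C:9]c1ccc(Br)cc1>>C[C:1]1(C)[S:3][O:2][C:9](c2ccc(Br)cc2)=[C:4]1C`, a methyl group sits on C4, and a para-bromophenyl group sits on C9. C1 carries a double bond to S3, and S3 is bonded in turn to O2; as drawn, S3 bears a formal positive charge and O2 a formal negative charge. The sulfur-bearing reactant thus offers a chain of three atoms, C1, S3 and O2, with a carbon at one end and an oxygen at the other. C4 and C9 are the two ends of a triple bond in the other reactant, and neither of them carries a hydrogen.

What do the drawn structures require of these atoms? The product has a ring of five atoms, read around as C1, S3, O2, C9 and C4. C1-C4 is a new bond, between the carbon with the two methyl groups and the methyl-bearing alkyne carbon. O2-C9 closes the ring, joining the oxygen to the aryl-bearing alkyne carbon. The orientation is plain from the drawing: the aryl-bearing carbon ends up next to the ring oxygen, and the methyl-bearing carbon ends up next to the carbon with the two methyl groups. C1 becomes a carbon with four single bonds, to its two methyl groups, S3 and C4. C1-S3 drops to a single bond. C4-C9 drops to a double bond, which stands inside the ring. S3-O2 is drawn as a single bond on both sides of the arrow, and the product shows no formal charge on S3 or on O2. At the saddle point the reacting atoms form a ring of five atoms.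

How high is the barrier of this step? Each number in a solvent rests on single points at the gas-phase geometries, in electronic energy at B3LYP-D3(BJ)/def2-SVP, and is set against the gas phase; the barrier is counted from the complex of the two partners; up to 0.5 kcal/mol counts as about the same. The calculation finds a barrier of 26.1 kcal/mol in the gas phase for this step. That saddle point lies on the path on which C1-C4 and O2-C9 form. In the conductor-like model acetonitrile raises the barrier by 0.4 kcal/mol and toluene raises it by 0.3 kcal/mol: both count as about the same as in the gas phase. In SMD acetonitrile raises the barrier by 0.4 kcal/mol and toluene raises it by 0.4 kcal/mol: both count as about the same as in the gas phase. As drawn, C1 and C4 carry three methyl groups between them. The conductor-like model and SMD lie within 0.5 kcal/mol of each other in the barrier, for each solvent. C9 is the reacting atom that bears the para-bromophenyl group. By charge is meant the IAO charge. The labelled atoms are C1 with its two methyl groups, S3 and O2 of the sulfur-bearing reactant, and the alkyne carbons C4 and C9; at them C1-C4 and O2-C9 form, C1-S3 drops to a single bond and C4-C9 drops to a double bond. The labelled atoms bear 0.37 e less charge, whatever its sign, at the transition state than at the reactant end of the path. Take 100 steps computed alike whose labelled atoms bear over 0.10 e less charge, signs aside, at the transition state: acetonitrile in the conductor-like model lowers the barrier in 31 of them, leaves it about the same in 35 and raises it in 34; this step is among the 35 with about the same barrier; in SMD acetonitrile leaves this step's barrier about the same.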